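`CO[B:8](OC)[CH2:1][C:5]#[CH:2].CC(=O)OC[CH:3]=[O:4]`

What changes between the two sides of this step, and what can the count of molecules tell me about it?

Take the ring of six atoms in which the bonds change, B8, C1, C5, C2, C3 and O4, and read it off the reaction as drawn: `CO[B:8](OC)[CH2:1][C:5]#[CH:2].CC(=O)OC[CH:3]=[O:4]>>CO[B:8](OC)[O:4][C@H:3](COC(C)=O)[CH:2]=[C:5]=[CH2:1]`. The step drawn here, read from left to right, is a propargylboration of an aldehyde, in which the far end of the triple bond takes the carbonyl carbon over a ring of six.

Two molecules stand on the left. The boron compound `[CH:2]#[C:5][CH2:1][B:8](OC)OC` has B8 bonded to C1 and to two methoxy oxygens. C1 is a methylene carbon attached to the alkyne, whose inner carbon is C5 and whose terminal carbon, C2, bears a hydrogen. The partner `CC(=O)OC[CH:3]=[O:4]` is an aldehyde with its carbonyl made of C3 and O4, and the methylene group on C3 carries the oxygen of an acetate ester.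

One molecule stands on the right, `[CH2:1]=[C:5]=[CH:2][C@@H:3](COC(C)=O)[O:4][B:8](OC)OC`. It is a borate ester, with three oxygens on B8, and one of those oxygens is O4. Its other end is an allene, made of C2, C5 and C1, with C1 as the terminal methylene carbon.

Two bonds are new: C2-C3 forms between the alkyne terminus and the carbonyl carbon, and B8-O4 forms between boron and the carbonyl oxygen. One bond is gone: C1-B8 breaks. Among the bonds that stay, C5-C1 rises to a double bond, O4-C3 drops to a single bond, and C2-C5, drawn triple on the left, is drawn double on the right. C3 is a stereocentre on the right, drawn with one configuration.

The level is B3LYP-D3(BJ)/def2-SVP in the gas phase, for geometries and harmonic frequencies too; in this class two molecules become one; both reaction energies are taken between the separate, relaxed molecules of the two sides, the reactant side's energy being taken off the product side's; each species counts as an ideal gas at 1 atm, 298.15 K. This step has an electronic reaction energy of -51.8 kcal/mol; in free energy it stands at -35.6 kcal/mol: a correction of +16.2 kcal/mol. +13.1 kcal/mol is the entropy term by itself: two freely moving molecules have become one, which trades translation and rotation for vibration; the remaining +3.1 kcal/mol of the correction comes from zero-point energy and thermal enthalpy. Whatever the class, over 22,021 computed steps in which two molecules become one, the largest with 28 non-hydrogen atoms, the median of the corrections is +18.1 kcal/mol and four in five fall between +16.1 kcal/mol and +19.7 kcal/mol; where no class is known, add 18.1 kcal/mol to the electronic reaction energy and keep a margin of 2.0 kcal/mol. That count is mostly of cycloadditions, though, and a whole class of any kind can lie outside its margin, often at about 15 kcal/mol. Narrowed to this class (34 counted steps) the median correction is +15.9 kcal/mol and four in five fall between +14.8 kcal/mol and +16.7 kcal/mol; the step told here stands inside that range. On a further step of the class the estimate of the reaction energy in free energy is its electronic reaction energy plus 15.9 kcal/mol, give or take 1.1 kcal/mol, that range's farthest reach from its median; the margins told here describe the correction's spread, not the reaction energy's accuracy. The coarser rule, worked on this step, gives -33.7 kcal/mol where the calculation has -35.6 kcal/mol: 1.9 kcal/mol apart, inside the coarser rule's margin of 2.0 kcal/mol. The class's rule yields -51.8 kcal/mol plus 15.9 kcal/mol, that is -35.9 kcal/mol, and leaves 0.3 kcal/mol to the computed -35.6 kcal/mol: inside the class's margin of 1.1 kcal/mol; here the class's rule comes nearer.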